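The bonds to make and break in `COC(=O)[C:7]1([N+:5](=[O:6])[O-:3])CC[CH2:2]1>>COC(=O)[C:7]1=[CH:2]CC1.[N:5](=[O:6])[OH:3]` are these: H2-O3 forms, and H2-C2 and C7-N5 break. As drawn, from left to right, this step is a five-centre loss of nitrous acid from a nitroalkane. The reactant is built on a ring of four carbons. C7 carries both the ester group and the nitro group, and H2 is on C2, the ring neighbour of C7. O3 is the nitro oxygen with the formal negative charge, and N5 is the nitrogen with the formal positive charge. With H2 gone from C2 and N5 gone from C7, C2-C7 rises to a double bond. The ring stays closed and the ester group stays on C7. N5 leaves with O3 and O6, and H2 ends up on O3.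

A chemist planning around this step wants one number for it, yet several can be quoted for the same saddle point. How high is the barrier? From which point on the path is it counted? How far does it move when the energy method changes, and when a solvent is put around the molecule?

Some ground rules for the figures: the level is ωB97M-V/def2-TZVP//B3LYP-D3(BJ)/def2-SVP in the gas phase, the energies are given in electronic energy and a barrier is counted from the reactant at its lowest located minimum, unless something else is named. In the calculation, the step has a barrier that comes to 50.4 kcal/mol above the reactant at its lowest located minimum, in electronic energy at ωB97M-V/def2-TZVP//B3LYP-D3(BJ)/def2-SVP in the gas phase.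

One molecule goes in, and the path has a starting point of its own at its reactant end. Here the step shows a barrier that comes to 50.4 kcal/mol above the minimum at the reactant end of the path, in electronic energy at ωB97M-V/def2-TZVP//B3LYP-D3(BJ)/def2-SVP in the gas phase.

Next is the energy method. Level after level on the same structures (the saddle point and the minima on both sides, from B3LYP-D3(BJ)/def2-SVP), the barrier in electronic energy above the reactant at its lowest located minimum in the gas phase reads 46.4 kcal/mol at B3LYP-D3(BJ)/def2-SVP, 51.5 kcal/mol at M06-2X/def2-TZVP, 49.7 kcal/mol at ωB97X-D/6-311+G(d,p), 49.9 kcal/mol at ωB97X-D/def2-TZVP and 50.4 kcal/mol at ωB97M-V/def2-TZVP. Taking the methods in turn, set against B3LYP-D3(BJ)/def2-SVP, M06-2X/def2-TZVP//B3LYP-D3(BJ)/def2-SVP raises the barrier, counted from the reactant at its lowest located minimum, by 5.1 kcal/mol; both barriers are in electronic energy in the gas phase. Next in the line, set against B3LYP-D3(BJ)/def2-SVP, ωB97X-D/6-311+G(d,p)//B3LYP-D3(BJ)/def2-SVP raises the barrier, counted from the reactant at its lowest located minimum, by 3.3 kcal/mol; both barriers are in electronic energy in the gas phase. For the last of these, set against B3LYP-D3(BJ)/def2-SVP, ωB97X-D/def2-TZVP//B3LYP-D3(BJ)/def2-SVP raises the barrier, counted from the reactant at its lowest located minimum, by 3.5 kcal/mol; both barriers are in electronic energy in the gas phase.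

Solvent comes last: going from the gas phase to a conductor-like polarizable continuum model of acetonitrile at B3LYP-D3(BJ)/def2-SVP, in electronic energy, moves the barrier, counted from the reactant at its lowest located minimum, by 0.2 kcal/mol: the two values count as about the same, and going from the gas phase to the SMD (solvation model based on density) continuum model of acetonitrile at B3LYP-D3(BJ)/def2-SVP, in electronic energy, moves the barrier, counted from the reactant at its lowest located minimum, by 0.1 kcal/mol: the two values count as about the same. For the second solvent, going from the gas phase to a conductor-like polarizable continuum model of toluene at B3LYP-D3(BJ)/def2-SVP, in electronic energy, moves the barrier, counted from the reactant at its lowest located minimum, by 0.1 kcal/mol: the two values count as about the same, and going from the gas phase to the SMD (solvation model based on density) continuum model of toluene at B3LYP-D3(BJ)/def2-SVP, in electronic energy, moves the barrier, counted from the reactant at its lowest located minimum, by 0.1 kcal/mol: the two values count as about the same.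

What remains is where the step leads: nitrous acid, and the ester on its four-membered ring with the new double bond. The path ends with a reaction energy that comes to 20.3 kcal/mol between the minima at the two ends of the path, in electronic energy at B3LYP-D3(BJ)/def2-SVP in the gas phase. The step has a reaction energy that comes to 16.7 kcal/mol between the minima at the two ends of the path, in electronic energy at ωB97M-V/def2-TZVP//B3LYP-D3(BJ)/def2-SVP in the gas phase.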